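Picture what the forecaster had in front of it: the two drawn structures, the list of bonds that change, and the question. It had no geometry, no energy, no bond order. You are in the same position for a moment, so look at the reactant, `C[N:2](C)[NH:8][C@@H:6](C)[OH:1]`, and at the product, `C[N:2](C)[C@@H:6](C)[NH:8][OH:1]`.

What can you read off the drawing? C6 carries a methyl group, the hydroxyl oxygen O1 and the nitrogen N8. N8 in turn carries the dimethylamino nitrogen N2. In the product the two groups have changed places across the link between C6 and N8. C6-N2 forms and N8-O1 forms. C6-O1 breaks and N2-N8 breaks. All of it happens in the same step, so the reacting atoms C6, O1, N8 and N2 must close a ring of four atoms on the way.

How did the forecaster get from there to a barrier? The forecaster reasoned that a four-centre exchange of this kind should be costly. It thought that the lone pairs and the partly made bonds would be badly aligned in such a ring. It reasoned that hardly any separation of charge could help in the gas phase. The lone pairs on nitrogen and oxygen were expected to give some support to the migrating atoms, and the methyl group on C6 was expected to help any positive character at that carbon. The forecaster judged that neither would change the cost dramatically.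

And the look of the saddle point? The forecaster argued that the bonds lost and the bonds won should roughly balance. With such an even exchange it expected a central transition state. For the two new bonds, the forecaster assumed that the two heteroatoms N8 and O1 would come closer to each other than C6 and N2 would.

Now to the optimised structures, geometry ahead of energy. At the start you find C6-O1 measuring 1.41 Å at the reactant end of the path and N2-N8 measuring 1.41 Å. The saddle point has C6-N2 measuring 1.71 Å at the transition state. For this carbon-nitrogen contact, the forecast of 2.05 Å for C6-N2 is 0.34 Å longer than the calculated value. The other new contact appears as N8-O1 measuring 2.12 Å. The forecast of 1.95 Å for N8-O1 is 0.17 Å shorter than the calculated value. The two old bonds complete the ring, with C6-O1 measuring 2.07 Å and N2-N8 measuring 1.76 Å.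

How far has each bond come? A word on the yardstick: the bond orders are of Wiberg's kind, in the IAO basis and the charges are IAO charges, at B3LYP-D3(BJ)/def2-SVP. On the side of the new bonds, C6-N2 has made 59% of its change in bond order at the transition state, and N8-O1 has made 25% of its change in bond order. On the side of the old ones, C6-O1 has made 78% of its change in bond order, and N2-N8 has made 41% of its change in bond order. In the calculation, the four forming and breaking bonds have made 51% of their change in bond order on average. On where the saddle point lies, the blind forecast that the transition state would be central holds: the transition state is central.

What does the oxygen look like while it travels? It begins with a charge of -0.52 e on O1 at the reactant end of the path, and the calculation assigns it a charge of -0.78 e on O1 at the transition state.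

That leaves the height of the climb. The convention comes once: barriers are counted from the minimum at the reactant end of the path; unless something else is named they are given in electronic energy, in the gas phase, at ωB97M-V/def2-TZVP//B3LYP-D3(BJ)/def2-SVP. Two other functionals can be heard beforehand. One yields a 90.4 kcal/mol barrier in electronic energy above the minimum at the reactant end of the path at B3LYP-D3(BJ)/def2-SVP in the gas phase. Another yields a 94.8 kcal/mol barrier in electronic energy above the minimum at the reactant end of the path at M06-2X/def2-TZVP//B3LYP-D3(BJ)/def2-SVP in the gas phase. The third functional arrives at a 91.3 kcal/mol barrier in electronic energy above the minimum at the reactant end of the path at ωB97M-V/def2-TZVP//B3LYP-D3(BJ)/def2-SVP in the gas phase. As to that height, the blind forecast of 50.0 kcal/mol for the barrier in electronic energy above the minimum at the reactant end of the path at ωB97M-V/def2-TZVP//B3LYP-D3(BJ)/def2-SVP in the gas phase lies 41.3 kcal/mol under the calculated value.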